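`[BH3-:4][NH3+:5].COC[C:8](c1ncco1)=[O:6]>>[BH2:4][NH2:5].COC[C@@H:8](c1ncco1)[OH:6]`

`[BH3-:4][NH3+:5].COC[C:8](c1ccncc1)=[O:6]>>[BH2:4][NH2:5].COC[C@@H:8](c1ccncc1)[OH:6]`

One class holds both reactions shown: taken from left to right as drawn, either one is a transfer of two hydrogens from an amine borane to a carbonyl group.

The single change between the two structures is the ring on C8: the oxazol-2-yl member carries an oxazol-2-yl ring there, the 4-pyridyl member a 4-pyridyl ring. On the left-hand side of each reaction stand the amine borane, with H4 on B4, H5 on N5 and formal charges on both B4 and N5, and a ketone in which C8 is double-bonded to O6. On the right-hand side stand a boron-nitrogen compound holding B4 and N5, with no formal charges as drawn, and an alcohol with C8 as a stereocentre. Two bonds are new in both reactions, H4-C8 and H5-O6. Two are gone, B4-H4 and H5-N5. C8-O6 drops to a single bond. The changed group is bonded directly to C8 on both sides: it stands on an atom whose bonds change, one bond from O6. B4 and N5 stand in another molecule on each side. In the oxazol-2-yl ring, the carbon attached to C8 lies between the ring oxygen and the ring nitrogen; in the 4-pyridyl ring, the carbon attached to C8 lies opposite the ring nitrogen.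

At neither level is a structure relaxed again: reactants and products stand as optimised at B3LYP-D3(BJ)/def2-SVP; a reaction energy is, for both members, the difference between the separate, relaxed molecules of the two sides, left-hand side subtracted from right-hand side; neither the kind of energy nor the medium changes: each number is an electronic reaction energy in the gas phase; lower means further towards the negative; at 1.0 kcal/mol or less apart, two reaction energies are too close to call.

For the reaction energy at B3LYP/def2-SVP the calculation returns -21.1 kcal/mol for the oxazol-2-yl member and -22.3 kcal/mol for the 4-pyridyl member; the difference comes to 1.2 kcal/mol, and the lower value belongs to the 4-pyridyl member.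

At B3LYP-D3(BJ)/def2-SVP, -21.5 kcal/mol is computed as the reaction energy of the oxazol-2-yl member, -21.5 kcal/mol as that of the 4-pyridyl member, one and the same value to the tenth: no lower member is named.

On paper, the 4-pyridyl member's reaction forwards and the oxazol-2-yl member's backwards add up to an exchange, whose energy is the 4-pyridyl member's reaction energy less the oxazol-2-yl member's.

Putting B3LYP-D3(BJ)/def2-SVP in place of B3LYP/def2-SVP shifts the oxazol-2-yl member's reaction energy by -0.4 kcal/mol and the 4-pyridyl member's by +0.8 kcal/mol: the difference goes from -1.2 kcal/mol to 0.0 kcal/mol, a change of 1.2 kcal/mol.

Within the class (271 counted pairs from 249 reactions), signs aside, the median is 0.5 kcal/mol for a reaction energy's shift and 0.3 kcal/mol for a difference's change, and 0.6 kcal/mol bounds the change in eight pairs out of ten; a lower member can be named at B3LYP/def2-SVP in 202 pairs: at B3LYP-D3(BJ)/def2-SVP the same member is lower in 187, the other in none, and the call is too close in 15; this pair was itself counted.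

On a further pair from this class, take the difference at B3LYP-D3(BJ)/def2-SVP to be its value at B3LYP/def2-SVP: within 0.6 kcal/mol of that value eight times out of ten; in 187 of the 202 ranked pairs the lower member stays the same; one reaction energy alone shifts by 0.5 kcal/mol in the median, more than the 0.3 kcal/mol of a difference but short of double; the accuracy of either level is not what these counts test.

In this pair the difference changes by 1.2 kcal/mol, outside the rule's 0.6 kcal/mol; the 4-pyridyl member lies lower at B3LYP/def2-SVP, while at B3LYP-D3(BJ)/def2-SVP no lower member can be named.

How often such an estimate holds was counted on some computed cases of the class; for further cases it may hold less often.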